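What happens when `O=[c:6]1[o:8][n:7][c:3](-[c:5]2cccnc2)[o:4]1` falls apart into carbon dioxide and `O=C=Nc1cccnc1`, how high is the climb, and what does the top of it look like?

The forecaster reasoned that N7-O8 should be the weakest link of this ring. It expected that bond to lead the whole change and to stand stretched well beyond a single bond at the transition state.

Let us look at the drawing with that thought in mind. The reactant holds a five-membered ring with a pyridine ring attached to it. Going round the five-membered ring, one meets C3, O4, C6, O8 and N7, and N7 closes back onto C3. C6 carries a further oxygen outside the ring. C3 carries the pyridine ring through C5. To reach the products, N7-O8, C6-O4 and C5-C3 break, and C5-N7 forms. C3-O4 rises to a double bond, and O8-C6 rises to a double bond. The carbon dioxide comes from C6 and its two oxygens, and the other product keeps C3 between N7 and O4.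

The forecaster pictured all of this as a single event. It pictured C5 sliding from C3 toward N7 as N7-O8 stretched. The forecaster judged that O4 would let go of C6 only once the new double bonds were forming. C6-O4 should therefore be only moderately stretched at the transition state. The forecaster reasoned that the strongly exergonic release of the two products should keep the transition state from lying very late. It also reasoned that N7-O8 would have to break substantially before the shift of C5 gained anything. That need should place the transition state around the middle of the coordinate. The forecaster concluded that the decomposition should be thermally accessible but slow.

Now we turn to the calculation, and we take the energies in hand straight away. What follows is electronic energy at ωB97M-V/def2-TZVP on geometries from B3LYP-D3(BJ)/def2-SVP in the gas phase wherever nothing else is named, with each barrier counted from the reactant at its lowest located minimum. The step as a whole carries a reaction energy of -38.7 kcal/mol in electronic energy between the separate, relaxed molecules of the two sides at ωB97M-V/def2-TZVP//B3LYP-D3(BJ)/def2-SVP in the gas phase. The saddle point on this path has a single imaginary frequency of 405i cm-1. The climb to it comes out as a 44.9 kcal/mol barrier in electronic energy above the reactant at its lowest located minimum at ωB97M-V/def2-TZVP//B3LYP-D3(BJ)/def2-SVP in the gas phase. The blind forecast of 35.0 kcal/mol for the barrier in electronic energy above the reactant at its lowest located minimum at ωB97M-V/def2-TZVP//B3LYP-D3(BJ)/def2-SVP in the gas phase was 9.9 kcal/mol too low.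

Next we go to the geometry, beginning with the bond between the nitrogen and the ring oxygen. The path opens with N7-O8 at 1.40 Å at the reactant end of the path and reaches N7-O8 at 1.92 Å at the transition state. The forecast of 2.00 Å for N7-O8 was 0.08 Å too long, which counts as a hit.

The second ring bond to examine joins O4 to C6. Here the path opens with C6-O4 at 1.38 Å at the reactant end of the path and reaches C6-O4 at 2.16 Å at the transition state. The forecast of 1.75 Å for C6-O4 was 0.41 Å too short.

Around C5, the optimised saddle point has C5-C3 at 1.53 Å and C5-N7 at 2.16 Å. The motion across the saddle point divides among the four bonds. N7-O8 makes up 43% of the stretching of the four forming and breaking bonds in the imaginary mode, and C6-O4 makes up 36% of the stretching of the four forming and breaking bonds in the imaginary mode. C5-N7 makes up 20% of the stretching of the four forming and breaking bonds in the imaginary mode, and C5-C3 makes up 1% of the stretching of the four forming and breaking bonds in the imaginary mode.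

That leaves the overall look of the saddle point, and for this we need bond orders and charges. Bond orders are Wiberg bond orders in the IAO basis and charges are IAO charges, at B3LYP-D3(BJ)/def2-SVP. Across the ring, the saddle point has a bond order of 0.36 for N7-O8 at the transition state and a bond order of 0.18 for C6-O4. N7-O8 has covered 65% of the way to its product bond order, and C6-O4 has covered 82% of the way to its product bond order. The forecast that N7-O8 would lead the whole change does not hold: C6-O4 is further along at the saddle point. On the side of the pyridine ring, C5-N7 has covered 14% of the way to its product bond order, and C5-C3 has covered 21% of the way to its product bond order. The oxygen that stays with C3 carries a charge of -0.30 e on O4 at the reactant end of the path and then a charge of -0.47 e on O4 at the transition state. Along the path the bonds change in one stage. On average the four forming and breaking bonds stand at 45% of their change in bond order at the transition state. The blind forecast that the transition state would be central holds: the saddle point is central.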